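`C/[N:5]=[N+:2](\C)[N-:1]C(=O)CC#N.C[C:6]#[CH:8]>>C[N:5]1[N:2](C)[N:1](C(=O)CC#N)[C:6](C)=[CH:8]1`

`C/[N:5]=[N+:2](\C)[N-:1]C(=O)CC#N.CS[C:6]#[CH:8]>>CS[C:6]1=[CH:8][N:5](C)[N:2](C)[N:1]1C(=O)CC#N`

As drawn, from left to right, either reaction is a 1,3-dipolar cycloaddition of an azimine to an alkyne.

The single change between the two structures lies on C6 of the alkyne: the methyl member carries a methyl group there, and the methylthio member carries a methylthio group, bound to C6 through its sulfur atom. The other alkyne carbon, C8, bears hydrogen in both members. The partner of the alkyne is the same azimine in both reactions, an open chain of three nitrogen atoms. Its end atom N5 carries a methyl group and is drawn double-bonded to the central N2, which holds the positive charge and a second methyl group. The other end atom, N1, holds the negative charge and a cyanoacetyl group, whose carbonyl carbon is bound to N1 and whose methylene carbon bears the cyano group. In both members, N5-C8 and N1-C6 form as new bonds, N5-N2 drops to a single bond, and the triple bond C8-C6 becomes a double bond; no bond breaks. The changed group thus sits directly on C6, an atom that gains a bond. Each product is an uncharged ring of five atoms, N5, N2, N1, C6 and C8, with its one ring double bond between C6 and C8; the methyl or methylthio group stays on C6, beside the acylated N1.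

No lower barrier is named where the two lie within 1.0 kcal/mol; electronic energy and the gas phase apply to every barrier here; both members' barriers are counted from the separated molecules; the energies at both levels rest on the geometries optimised at B3LYP-D3(BJ)/def2-SVP.

The methyl member's barrier stands at 13.2 kcal/mol and the methylthio member's at 15.0 kcal/mol at B3LYP/def2-SVP; the methyl member's is the lower by 1.8 kcal/mol.

At B3LYP-D3(BJ)/def2-SVP the barrier is 5.8 kcal/mol for the methyl member and 3.7 kcal/mol for the methylthio member: the methylthio member has the lower barrier, by 2.1 kcal/mol.

From B3LYP/def2-SVP to B3LYP-D3(BJ)/def2-SVP the methyl member's barrier moves by -7.4 kcal/mol and the methylthio member's by -11.3 kcal/mol: the gap (the methylthio member's barrier less the methyl member's) goes from +1.8 kcal/mol to -2.1 kcal/mol and so moves by 3.9 kcal/mol.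

Among 354 counted pairs that 297 reactions of the class form, by size, the median move is 8.6 kcal/mol for a barrier and 0.4 kcal/mol for a gap, and eight gaps of ten move by 0.8 kcal/mol or less; taken over the 214 pairs whose gap is called at B3LYP/def2-SVP: the same order at B3LYP-D3(BJ)/def2-SVP in 196, the other order in 2, too close to call in 16; the class's count takes in this pair too.

Where a further pair of the class comes in, carry the gap over from B3LYP/def2-SVP to B3LYP-D3(BJ)/def2-SVP unchanged and allow 0.8 kcal/mol, which covers eight cases of ten; a single barrier is another matter: its median move, 8.6 kcal/mol, is at least twice the gap's, 0.4 kcal/mol; these numbers are on the change of level alone, not on how true either level is.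

With 3.9 kcal/mol, the move of this pair's gap lies beyond the allowance of 0.8 kcal/mol; the pair's order turns: the methyl member has the lower barrier at B3LYP/def2-SVP, the methylthio member at B3LYP-D3(BJ)/def2-SVP.

How often such an estimate holds was counted on some computed cases of the class; for further cases it may hold less often.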